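A: Take `Oc1ccc([C:8]2=[CH:9][CH2:3][CH2:4]2)cc1>>Oc1ccc([C:8]([CH:9]=[CH2:3])=[CH2:4])cc1`. On the left, C8 bears a para-hydroxyphenyl group and C9 carries one hydrogen, while C3 and C4 are methylene carbons joined to each other. The ring of the reactant is four-membered.

B: Which bonds change on the way to the right side?

A: C3-C4 breaks, C3-C9 rises to a double bond, C8-C4 rises to a double bond, and C9-C8 drops to a single bond. The step drawn here, read from left to right, is an electrocyclic ring opening of a cyclobutene.

B: What would one expect from these structures?

A: The forecaster reasoned that the aryl group on C8 would conjugate with the four carbons as the ring bond stretches. That should bring the barrier under the one of unsubstituted cyclobutene. The forecaster expected the opening of the ring to release energy. The extended conjugation of the diene should add to that release.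

B: Then we need a convention before any energy.

A: The level is ωB97M-V/def2-TZVP//B3LYP-D3(BJ)/def2-SVP in the gas phase and the energies are given in electronic energy, unless something else is named; a barrier is counted from the reactant at its lowest located minimum.

B: How high is the climb?

A: The calculation gives a barrier of 37.1 kcal/mol in electronic energy above the reactant at its lowest located minimum at ωB97M-V/def2-TZVP//B3LYP-D3(BJ)/def2-SVP in the gas phase. The blind forecast of 33.0 kcal/mol for the barrier in electronic energy above the reactant at its lowest located minimum at ωB97M-V/def2-TZVP//B3LYP-D3(BJ)/def2-SVP in the gas phase lies 4.1 kcal/mol under the calculated value.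

B: And beyond the bare electronic energy?

A: Next comes a barrier of 35.2 kcal/mol in electronic energy with zero-point energy above the reactant at its lowest located minimum at ωB97M-V/def2-TZVP//B3LYP-D3(BJ)/def2-SVP in the gas phase. Then there is a barrier of 35.2 kcal/mol in enthalpy above the reactant at its lowest located minimum at ωB97M-V/def2-TZVP//B3LYP-D3(BJ)/def2-SVP in the gas phase.

B: What is the free energy of activation?

A: It is the free energy of the saddle point minus that of the reactant. Here the saddle point stands at a barrier of 35.4 kcal/mol in free energy (harmonic, 1 atm) above the reactant at its lowest located minimum at ωB97M-V/def2-TZVP//B3LYP-D3(BJ)/def2-SVP in the gas phase.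

B: What about the treatment of the low modes, and then the standard state?

A: The first yields a barrier of 35.3 kcal/mol in free energy (low modes after Grimme, 1 atm) above the reactant at its lowest located minimum at ωB97M-V/def2-TZVP//B3LYP-D3(BJ)/def2-SVP in the gas phase. Beside it stand a barrier of 35.4 kcal/mol in free energy (harmonic, 1 M) above the reactant at its lowest located minimum at ωB97M-V/def2-TZVP//B3LYP-D3(BJ)/def2-SVP in the gas phase and a barrier of 35.3 kcal/mol in free energy (low modes after Grimme, 1 M) above the reactant at its lowest located minimum at ωB97M-V/def2-TZVP//B3LYP-D3(BJ)/def2-SVP in the gas phase.

B: Do the same corrections look alike on the level of the geometries?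

A: Going from electronic energy to electronic energy with zero-point energy at B3LYP-D3(BJ)/def2-SVP in the gas phase lowers the barrier, counted from the reactant at its lowest located minimum, by 1.8 kcal/mol. Likewise, going from electronic energy to enthalpy at B3LYP-D3(BJ)/def2-SVP in the gas phase lowers the barrier, counted from the reactant at its lowest located minimum, by 1.9 kcal/mol. For the third, going from electronic energy to free energy (harmonic, 1 atm) at B3LYP-D3(BJ)/def2-SVP in the gas phase lowers the barrier, counted from the reactant at its lowest located minimum, by 1.6 kcal/mol.

B: Now keep the geometries and vary the level.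

A: On the geometries optimised at B3LYP-D3(BJ)/def2-SVP, the saddle point's and those of the minima on both sides, the barrier in electronic energy above the reactant at its lowest located minimum in the gas phase comes to 35.5 kcal/mol at B3LYP-D3(BJ)/def2-SVP, 38.7 kcal/mol at M06-2X/6-31G(d), 39.3 kcal/mol at PBE0-D3(BJ)/def2-SVP, 37.2 kcal/mol at PBE0-D3(BJ)/def2-TZVP and 37.1 kcal/mol at ωB97M-V/def2-TZVP.

B: And as shifts from the level of the geometries?

A: In electronic energy in the gas phase, the change from B3LYP-D3(BJ)/def2-SVP to M06-2X/6-31G(d)//B3LYP-D3(BJ)/def2-SVP raises the barrier, counted from the reactant at its lowest located minimum, by 3.2 kcal/mol. Next, in electronic energy in the gas phase, the change from B3LYP-D3(BJ)/def2-SVP to PBE0-D3(BJ)/def2-SVP//B3LYP-D3(BJ)/def2-SVP raises the barrier, counted from the reactant at its lowest located minimum, by 3.8 kcal/mol. Finally, in electronic energy in the gas phase, the change from B3LYP-D3(BJ)/def2-SVP to PBE0-D3(BJ)/def2-TZVP//B3LYP-D3(BJ)/def2-SVP raises the barrier, counted from the reactant at its lowest located minimum, by 1.6 kcal/mol.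

B: Where does the step lead?

A: It ends at `C=CC(=C)c1ccc(O)cc1`, with a reaction energy in electronic energy between the minima at the two ends of the path at ωB97M-V/def2-TZVP//B3LYP-D3(BJ)/def2-SVP in the gas phase that comes to -3.6 kcal/mol. The calculation also reports a reaction energy in electronic energy between the minima at the two ends of the path at B3LYP-D3(BJ)/def2-SVP in the gas phase that comes to -4.3 kcal/mol. Beside these stands a reaction energy in electronic energy between the separate, relaxed molecules of the two sides at ωB97M-V/def2-TZVP//B3LYP-D3(BJ)/def2-SVP in the gas phase that comes to -4.8 kcal/mol. The blind forecast of -13.0 kcal/mol for the reaction energy in electronic energy between the separate, relaxed molecules of the two sides at ωB97M-V/def2-TZVP//B3LYP-D3(BJ)/def2-SVP in the gas phase lies 8.2 kcal/mol under the calculated value.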